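Student: Which bonds change when this azine meets this alkene, and how high is the barrier of the step?

Tutor: Start with the groups drawn at the reacting atoms, in the reaction as written: `C[c:8]1[n:11][cH:7][cH:2][n:3][n:4]1.CS/[CH:9]=[CH:5]/C>>CS[C@@H:9]1[C@@H:2]2[CH:7]=[N:11][C@@:8](C)([N:4]=[N:3]2)[C@H:5]1C`. The step drawn here, read from left to right, is a Diels-Alder reaction of an azine with an alkene. The azine `C[c:8]1[n:11][cH:7][cH:2][n:3][n:4]1` has a ring of six members, three carbons and three nitrogens. C8 bears a methyl group and is bonded to the two ring nitrogens N4 and N11. C2 bears a hydrogen and is bonded to the ring nitrogen N3 and to C7, which bears a hydrogen too. Around the ring, N4 and N3 link C8 to C2 along one side, and N11 and C7 link them along the other. The alkene `C/[CH:5]=[CH:9]/SC` has its double bond between C5 and C9. C9 bears a methylthio group and a hydrogen, C5 bears a methyl group and a hydrogen, and the methylthio and methyl groups are drawn trans across the double bond.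

Two bonds form: C8-C5 joins the ring carbon bearing the methyl group to the alkene carbon bearing the other methyl group, and C2-C9 joins the ring carbon bearing hydrogen to the alkene carbon bearing sulfur. C5-C9 drops to a single bond. In the ring of the azine, C8-N4, N3-C2, C8-N11 and C7-C2 each drop to a single bond, while N4-N3 and N11-C7 each rise to a double bond. No bond breaks in this step.

What is new in the product `CS[C@@H:9]1[C@@H:2]2[CH:7]=[N:11][C@@:8](C)([N:4]=[N:3]2)[C@H:5]1C` is a two-carbon bridge across the old ring, which makes the molecule bicyclic with C8 and C2 as its bridgeheads, each bearing four single bonds.

B3LYP-D3(BJ)/def2-SVP for energies, geometries and harmonic frequencies alike, ideal gases at 298.15 K and 1 atm each; in this class two molecules meet at the saddle point, and barriers count from the separated molecules. The Gibbs free energy of activation is the electronic barrier plus the changes in zero-point energy and thermal enthalpy, plus the entropy term, which is minus the temperature times the change in entropy. In electronic energy 18.9 kcal/mol, in free energy 35.5 kcal/mol: this reaction's correction comes to +16.6 kcal/mol. Two molecules become one unit at the saddle point, so free motion turns into vibration: the entropy term alone comes to +15.8 kcal/mol. Over 223 counted reactions of the class: a median of +16.0 kcal/mol, +15.1 kcal/mol to +17.0 kcal/mol for four in five; here it lies inside that range. A margin of 1.0 kcal/mol around the electronic barrier plus 16.0 kcal/mol took in at least four in five of these reactions: keep it for a further reaction. This reaction's own sum, 34.9 kcal/mol, misses the computed 35.5 kcal/mol by 0.6 kcal/mol: inside the margin.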